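Two bonds have to be made in `COC(=O)[CH:2]=[N+:4]=[N-:7].Fc1cccc(C[C:3]#[CH:8])c1>>COC(=O)[C@@H:2]1[N:4]=[N:7][CH:8]=[C:3]1Cc1cccc(F)c1`: C2-C3 and N7-C8. As drawn, from left to right, this step is a 1,3-dipolar cycloaddition of a diazo compound to an alkyne. The drawing shows no bond that breaks outright, because each atom of the reacting unit keeps its old neighbours. C2-N4 drops to a single bond, and C3-C8, drawn triple in the alkyne, ends as the double bond of the new ring. That ring runs through C2, N4, N7, C8 and C3, with the ester group and a hydrogen on C2 and the fluorophenylmethyl group on C3. At the transition state the reacting atoms form a ring of five atoms, and the carbonyl group on C2 is s-trans.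

How high is this saddle point, and does its height remain one number when the kind of energy changes? What follows is electronic energy at ωB97M-V/def2-TZVP on geometries from B3LYP-D3(BJ)/def2-SVP in the gas phase, with each barrier counted from the complex of the two partners, wherever nothing else is named. On that footing the step has a barrier of 25.8 kcal/mol in electronic energy above the complex of the two partners at ωB97M-V/def2-TZVP//B3LYP-D3(BJ)/def2-SVP in the gas phase.

The zero-point term is the next to enter, and the step then shows a barrier of 26.2 kcal/mol in electronic energy with zero-point energy above the complex of the two partners at ωB97M-V/def2-TZVP//B3LYP-D3(BJ)/def2-SVP in the gas phase. Going from electronic energy to electronic energy with zero-point energy at B3LYP-D3(BJ)/def2-SVP in the gas phase moves the barrier, counted from the complex of the two partners, by 0.4 kcal/mol: the two values count as about the same. Enthalpy comes next, with a barrier of 25.2 kcal/mol in enthalpy above the complex of the two partners at ωB97M-V/def2-TZVP//B3LYP-D3(BJ)/def2-SVP in the gas phase. Going from electronic energy to enthalpy at B3LYP-D3(BJ)/def2-SVP in the gas phase moves the barrier, counted from the complex of the two partners, by 0.6 kcal/mol: the two values count as about the same.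

The quantity that transition-state theory ties to the rate constant comes next: the difference in thermodynamic potential, at fixed temperature and pressure, between the saddle point and the state before it. With every mode treated as harmonic, the step has a barrier of 28.4 kcal/mol in free energy (harmonic, 1 atm) above the complex of the two partners at ωB97M-V/def2-TZVP//B3LYP-D3(BJ)/def2-SVP in the gas phase. Going from electronic energy to free energy (harmonic, 1 atm) at B3LYP-D3(BJ)/def2-SVP in the gas phase raises the barrier, counted from the complex of the two partners, by 2.6 kcal/mol. The treatment of the low modes is the next choice, and it gives a barrier of 27.5 kcal/mol in free energy (low modes after Grimme, 1 atm) above the complex of the two partners at ωB97M-V/def2-TZVP//B3LYP-D3(BJ)/def2-SVP in the gas phase. Going from electronic energy to free energy (low modes after Grimme, 1 atm) at B3LYP-D3(BJ)/def2-SVP in the gas phase raises the barrier, counted from the complex of the two partners, by 1.7 kcal/mol.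

The standard state remains. Harmonic modes at the other standard state give a barrier of 28.4 kcal/mol in free energy (harmonic, 1 M) above the complex of the two partners at ωB97M-V/def2-TZVP//B3LYP-D3(BJ)/def2-SVP in the gas phase. The low-mode treatment at that standard state gives a barrier of 27.5 kcal/mol in free energy (low modes after Grimme, 1 M) above the complex of the two partners at ωB97M-V/def2-TZVP//B3LYP-D3(BJ)/def2-SVP in the gas phase.

Where does the step lead once the ring has closed? The path has a -41.4 kcal/mol reaction energy in electronic energy between the minima at the two ends of the path at ωB97M-V/def2-TZVP//B3LYP-D3(BJ)/def2-SVP in the gas phase. It also has a -38.0 kcal/mol reaction energy in electronic energy between the minima at the two ends of the path at B3LYP-D3(BJ)/def2-SVP in the gas phase.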